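`COC(=O)[N-:3]/[N+:4](C)=[N:7]/C.C[C:9]#[C:5]CC#N`

Notes for later, on one step only. Start with the nitrogen chain. N3 carries the methoxycarbonyl group and the formal negative charge, N4 in the middle carries a methyl group and the formal positive charge, and N7 at the other end carries a methyl group and is drawn double-bonded to N4. The partner is an alkyne with a substituent on each end: C9 bears a methyl group, and C5 bears a cyanomethyl group, so the cyano group stands one methylene away from C5. The two alkyne carbons differ, so the chain can meet them in two ways, and the thing to read off the labels is which nitrogen goes to which carbon.

Written out, the reaction is `COC(=O)[N-:3]/[N+:4](C)=[N:7]/C.C[C:9]#[C:5]CC#N>>COC(=O)[N:3]1[N:4](C)[N:7](C)[C:5](CC#N)=[C:9]1C`.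

The labels answer that. N7, with its methyl group, ends up on C5, the carbon with the cyanomethyl group. N3, with the methoxycarbonyl group, ends up on C9, the carbon with the methyl group. So two bonds form in this step, N7-C5 and N3-C9. N7-N4 drops to a single bond, and C5-C9 drops to a double bond.

The product as drawn has a five-membered ring of three nitrogens and two carbons, and every atom in it is drawn neutral. The three nitrogens stand in a row, each with one substituent outside the ring: the methoxycarbonyl group on N3 and methyl groups on N4 and N7. The ring double bond keeps the cyanomethyl group on C5 and the methyl group on C9. The cyano group and the carbonyl of the methoxycarbonyl group are drawn the same on both sides. So how high is the climb for this step?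

Each number in a solvent rests on single points at the gas-phase geometries, in electronic energy at B3LYP-D3(BJ)/def2-SVP, and is set against the gas phase; the barrier is counted from the complex of the two partners; up to 0.5 kcal/mol counts as about the same.

This step has, in the calculation, a barrier of 22.0 kcal/mol in the gas phase.

For acetonitrile, the conductor-like model raises the barrier by 0.4 kcal/mol; SMD raises it by 0.4 kcal/mol: both count as about the same as in the gas phase.

For toluene, the conductor-like model raises the barrier by 0.2 kcal/mol; SMD lowers it by 0.1 kcal/mol: both count as about the same as in the gas phase.

Acetonitrile and toluene leave the barrier about where the other does, 0.2 kcal/mol apart, both in the conductor-like model.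

By charge is meant the IAO charge.

The labelled atoms are N3, N4 and N7 of the nitrogen chain and C5 and C9 of the alkyne; N7-C5 and N3-C9 form at them, N7-N4 drops to a single bond and C5-C9 drops to a double bond.

The labelled atoms bear 0.18 e less charge, whatever its sign, at the transition state than at the reactant end of the path.

Take 100 steps computed alike whose labelled atoms bear over 0.10 e less charge, signs aside, at the transition state: acetonitrile in the conductor-like model lowers the barrier in 31 of them, leaves it about the same in 35 and raises it in 34; this step is among the 35 with about the same barrier; in SMD acetonitrile leaves this step's barrier about the same.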